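`C/[N+:3]([CH2-:6])=[CH:7]\C#N.CC(C)(C)[CH:1]=[CH2:2]`

Bonds to keep straight: C7-C2 forms and C6-C1 forms. Those are the only new bonds in the step, and nothing is marked as breaking. The whole thing with labels is `C/[N+:3]([CH2-:6])=[CH:7]\C#N.CC(C)(C)[CH:1]=[CH2:2]>>CC(C)(C)[C@H:1]1[CH2:6][N:3](C)[C@H:7](C#N)[CH2:2]1`.

Reading the structures. The first partner is `C/[N+:3]([CH2-:6])=[CH:7]\C#N`. N3 carries the formal positive charge and a methyl group. On one side of it sits C6, a methylene end with the formal negative charge. On the other side sits C7, which is drawn with a double bond to N3 and bears the cyano group. The second partner is `CC(C)(C)[CH:1]=[CH2:2]`, an alkene in which C1 holds the tert-butyl group and C2 is the unsubstituted end. C7 joins C2 and C6 joins C1, so a ring closes. The ring in the product `CC(C)(C)[C@H:1]1[CH2:6][N:3](C)[C@H:7](C#N)[CH2:2]1` has five atoms: C1, C6, N3, C7 and C2. Along the way C2-C1 drops to a single bond, and so does N3-C7. In the product the tert-butyl group on C1 and the cyano group on C7 are both on stereocentres. The shape of the transition state is exo.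

Note to self on how the numbers hang together: the level is B3LYP-D3(BJ)/def2-SVP in the gas phase and the energies are given in electronic energy, unless something else is named; a barrier is counted from the separated molecules. The saddle point and the minima on both sides were optimised there, and every other level is a single point on those structures.

Questions I want answered before quoting any barrier for this step. What does leaving out the D3(BJ) term do to the barrier with the basis set kept? What does the other basis set do with the D3(BJ) term kept? And what does going over to the third level do?

Shifts, in that order. For the same basis set, in electronic energy in the gas phase, the change from B3LYP-D3(BJ)/def2-SVP to B3LYP/def2-SVP//B3LYP-D3(BJ)/def2-SVP raises the barrier, counted from the separated molecules, by 9.5 kcal/mol. For the second question, in electronic energy in the gas phase, the change from B3LYP-D3(BJ)/def2-SVP to B3LYP-D3(BJ)/def2-TZVP//B3LYP-D3(BJ)/def2-SVP raises the barrier, counted from the separated molecules, by 3.1 kcal/mol. For the third, in electronic energy in the gas phase, the change from B3LYP-D3(BJ)/def2-SVP to M06-2X/def2-TZVP//B3LYP-D3(BJ)/def2-SVP raises the barrier, counted from the separated molecules, by 3.4 kcal/mol.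

Now the barriers themselves, starting at the geometry's own level. The optimisation comes with a barrier in electronic energy above the separated molecules at B3LYP-D3(BJ)/def2-SVP in the gas phase that comes to 0.9 kcal/mol. The single points then give a barrier in electronic energy above the separated molecules at B3LYP/def2-SVP//B3LYP-D3(BJ)/def2-SVP in the gas phase that comes to 10.4 kcal/mol. Next stands a barrier in electronic energy above the separated molecules at B3LYP-D3(BJ)/def2-TZVP//B3LYP-D3(BJ)/def2-SVP in the gas phase that comes to 4.0 kcal/mol. The last entry of the set is a barrier in electronic energy above the separated molecules at M06-2X/def2-TZVP//B3LYP-D3(BJ)/def2-SVP in the gas phase that comes to 4.3 kcal/mol.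

Reaction energies, same order of levels, kept apart from the barriers. How much energy separates the two sides? The calculation finds a -57.7 kcal/mol reaction energy in electronic energy between the separate, relaxed molecules of the two sides at B3LYP-D3(BJ)/def2-SVP in the gas phase. On the same structures there is a -48.9 kcal/mol reaction energy in electronic energy between the separate, relaxed molecules of the two sides at B3LYP/def2-SVP//B3LYP-D3(BJ)/def2-SVP in the gas phase. Then comes a -51.3 kcal/mol reaction energy in electronic energy between the separate, relaxed molecules of the two sides at B3LYP-D3(BJ)/def2-TZVP//B3LYP-D3(BJ)/def2-SVP in the gas phase. The set closes with a -60.6 kcal/mol reaction energy in electronic energy between the separate, relaxed molecules of the two sides at M06-2X/def2-TZVP//B3LYP-D3(BJ)/def2-SVP in the gas phase.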